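In the step as drawn, `c1ccc([N-:4][N+:5]#[CH:2])cc1.CC[C:1]#[CH:3]>>CC[c:1]1[cH:2][n:5][n:4](-c2ccccc2)[cH:3]1`, a phenyl group sits on N4, which carries the formal negative charge. N5 beside it carries the formal positive charge and a triple bond to C2, whose one substituent is a hydrogen. In the alkyne `CC[C:1]#[CH:3]`, an ethyl group sits on C1, and C3 bears a hydrogen. Two bonds form, C2-C1 and N4-C3, and they close a five-membered ring that carries the phenyl group on N4 and the ethyl group on C1.

As drawn, from left to right, this step is a 1,3-dipolar cycloaddition of a nitrile imine to an alkyne.

At the saddle point the reacting atoms form a ring of five atoms. That saddle point and the minima on both sides were optimised at B3LYP-D3(BJ)/def2-SVP, and each other level in this account is a single point on those geometries. How high is the barrier at the geometry's own level? What does each other level do to that barrier, and what reaction energy does each level assign to the step?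

What follows is electronic energy at B3LYP-D3(BJ)/def2-SVP in the gas phase, with each barrier counted from the separated molecules, wherever nothing else is named. The four other levels come in turn, one functional after another and one basis set after another, with the shifts ahead of the barriers themselves. For the first of them, in electronic energy in the gas phase, the change from B3LYP-D3(BJ)/def2-SVP to B3LYP/def2-SVP//B3LYP-D3(BJ)/def2-SVP raises the barrier, counted from the separated molecules, by 5.5 kcal/mol. For the second, in electronic energy in the gas phase, the change from B3LYP-D3(BJ)/def2-SVP to B3LYP-D3(BJ)/def2-TZVP//B3LYP-D3(BJ)/def2-SVP raises the barrier, counted from the separated molecules, by 1.9 kcal/mol. For the third, in electronic energy in the gas phase, the change from B3LYP-D3(BJ)/def2-SVP to M06-2X/6-311+G(d,p)//B3LYP-D3(BJ)/def2-SVP raises the barrier, counted from the separated molecules, by 3.3 kcal/mol. For the fourth, in electronic energy in the gas phase, the change from B3LYP-D3(BJ)/def2-SVP to M06-2X/def2-TZVP//B3LYP-D3(BJ)/def2-SVP raises the barrier, counted from the separated molecules, by 5.1 kcal/mol.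

What, then, are the barriers themselves? The geometry's own level assigns the step a barrier of 6.5 kcal/mol in electronic energy above the separated molecules at B3LYP-D3(BJ)/def2-SVP in the gas phase. The first of the other levels assigns it a barrier of 12.0 kcal/mol in electronic energy above the separated molecules at B3LYP/def2-SVP//B3LYP-D3(BJ)/def2-SVP in the gas phase. Next in the sequence comes a barrier of 8.4 kcal/mol in electronic energy above the separated molecules at B3LYP-D3(BJ)/def2-TZVP//B3LYP-D3(BJ)/def2-SVP in the gas phase. The third entry is a barrier of 9.8 kcal/mol in electronic energy above the separated molecules at M06-2X/6-311+G(d,p)//B3LYP-D3(BJ)/def2-SVP in the gas phase. The sequence closes with a barrier of 11.6 kcal/mol in electronic energy above the separated molecules at M06-2X/def2-TZVP//B3LYP-D3(BJ)/def2-SVP in the gas phase.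

Now the two ends of the step, the separated reactants and the ring product. The geometry's own level assigns them a reaction energy of -106.3 kcal/mol in electronic energy between the separate, relaxed molecules of the two sides at B3LYP-D3(BJ)/def2-SVP in the gas phase. In the same order of levels, the first entry is a reaction energy of -100.1 kcal/mol in electronic energy between the separate, relaxed molecules of the two sides at B3LYP/def2-SVP//B3LYP-D3(BJ)/def2-SVP in the gas phase. The second is a reaction energy of -98.4 kcal/mol in electronic energy between the separate, relaxed molecules of the two sides at B3LYP-D3(BJ)/def2-TZVP//B3LYP-D3(BJ)/def2-SVP in the gas phase. The third is a reaction energy of -106.1 kcal/mol in electronic energy between the separate, relaxed molecules of the two sides at M06-2X/6-311+G(d,p)//B3LYP-D3(BJ)/def2-SVP in the gas phase. The fourth is a reaction energy of -104.3 kcal/mol in electronic energy between the separate, relaxed molecules of the two sides at M06-2X/def2-TZVP//B3LYP-D3(BJ)/def2-SVP in the gas phase.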